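Let us start with what sits around the reacting atoms in `C[S@:6](=[O:7])[CH2:8][CH2:2]c1cccc(Cl)c1`. S6 carries a methyl group, the oxygen O7 and the methylene carbon C8. C8 is joined to C2, and C2 bears H2 and a benzene ring with a chlorine meta to the chain.

We write the whole step as `C[S@:6](=[O:7])[CH2:8][CH2:2]c1cccc(Cl)c1>>C[S:6][OH:7].Clc1cccc([CH:2]=[CH2:8])c1`. The step drawn here, read from left to right, is a sulfoxide syn elimination. As drawn, H2-O7 forms while H2-C2 and C8-S6 break, C2-C8 rises to a double bond, and S6-O7 drops to a single bond. The sulfur keeps its methyl group, and O7 now carries the former H2.

From these structures one would expect a cyclic motion that carries H2 over to O7 as C8-S6 breaks. The forecaster reasoned that the ring on C2 would spread the negative charge building at that carbon. It reasoned that the chlorine would help slightly. The forecaster argued that the forming double bond would borrow stabilization from conjugation with the ring. The forecaster judged that this benzylic activation would bring the barrier down against a plain alkyl case. The forecaster reasoned that a carbon-sulfur bond and a carbon-hydrogen bond would be traded for an oxygen-hydrogen bond and a carbon-carbon pi bond. It thought that giving up the polarized sulfur-oxygen bond would be costly. The forecaster expected an uphill step in electronic energy, with conjugation in the alkene limiting the cost.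

Now we turn to the height of the saddle point. The level is ωB97M-V/def2-TZVP//B3LYP-D3(BJ)/def2-SVP in the gas phase and the energies are given in electronic energy, unless something else is named; a barrier is counted from the reactant at its lowest located minimum. The calculation arrives at a barrier of 33.8 kcal/mol in electronic energy above the reactant at its lowest located minimum at ωB97M-V/def2-TZVP//B3LYP-D3(BJ)/def2-SVP in the gas phase. The blind forecast of 28.0 kcal/mol for the barrier in electronic energy above the reactant at its lowest located minimum at ωB97M-V/def2-TZVP//B3LYP-D3(BJ)/def2-SVP in the gas phase lies 5.8 kcal/mol under the calculated value.

The starting point of the count is a matter of its own. The minimum at the reactant end of the path offers a second zero, and from it we count a barrier of 32.4 kcal/mol in electronic energy above the minimum at the reactant end of the path at ωB97M-V/def2-TZVP//B3LYP-D3(BJ)/def2-SVP in the gas phase.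

Next we keep the geometries fixed and change the method. With the saddle point and the minima on both sides kept as optimised at B3LYP-D3(BJ)/def2-SVP, the barrier in electronic energy above the reactant at its lowest located minimum in the gas phase comes to 23.5 kcal/mol at B3LYP-D3(BJ)/def2-SVP, 30.4 kcal/mol at PBE0-D3(BJ)/def2-TZVP, 28.0 kcal/mol at ωB97X-D/def2-SVP, 34.3 kcal/mol at ωB97X-D/def2-TZVP and 33.8 kcal/mol at ωB97M-V/def2-TZVP. Each of the other levels can stand against the one that made the geometries. Going through them in turn, in electronic energy in the gas phase, the change from B3LYP-D3(BJ)/def2-SVP to PBE0-D3(BJ)/def2-TZVP//B3LYP-D3(BJ)/def2-SVP raises the barrier, counted from the reactant at its lowest located minimum, by 6.9 kcal/mol. Next, in electronic energy in the gas phase, the change from B3LYP-D3(BJ)/def2-SVP to ωB97X-D/def2-SVP//B3LYP-D3(BJ)/def2-SVP raises the barrier, counted from the reactant at its lowest located minimum, by 4.5 kcal/mol. Then, in electronic energy in the gas phase, the change from B3LYP-D3(BJ)/def2-SVP to ωB97X-D/def2-TZVP//B3LYP-D3(BJ)/def2-SVP raises the barrier, counted from the reactant at its lowest located minimum, by 10.8 kcal/mol.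

Two media remain, each under two continuum models. Going from the gas phase to a conductor-like polarizable continuum model of acetonitrile at B3LYP-D3(BJ)/def2-SVP, in electronic energy, moves the barrier, counted from the reactant at its lowest located minimum, by 0.7 kcal/mol, which counts as about the same. Alongside it, going from the gas phase to the SMD (solvation model based on density) continuum model of acetonitrile at B3LYP-D3(BJ)/def2-SVP, in electronic energy, moves the barrier, counted from the reactant at its lowest located minimum, by 0.2 kcal/mol, which counts as about the same. For the second medium, going from the gas phase to a conductor-like polarizable continuum model of toluene at B3LYP-D3(BJ)/def2-SVP, in electronic energy, moves the barrier, counted from the reactant at its lowest located minimum, by 0.4 kcal/mol, which counts as about the same. Its partner model completes the board: going from the gas phase to the SMD (solvation model based on density) continuum model of toluene at B3LYP-D3(BJ)/def2-SVP, in electronic energy, moves the barrier, counted from the reactant at its lowest located minimum, by 0.2 kcal/mol, which counts as about the same.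

Where does the step lead? It has a 10.7 kcal/mol reaction energy in electronic energy between the minima at the two ends of the path at ωB97M-V/def2-TZVP//B3LYP-D3(BJ)/def2-SVP in the gas phase. It shows a 1.1 kcal/mol reaction energy in electronic energy between the minima at the two ends of the path at B3LYP-D3(BJ)/def2-SVP in the gas phase. It also carries a 17.7 kcal/mol reaction energy in electronic energy between the separate, relaxed molecules of the two sides at ωB97M-V/def2-TZVP//B3LYP-D3(BJ)/def2-SVP in the gas phase. The blind forecast of 10.0 kcal/mol for the reaction energy in electronic energy between the separate, relaxed molecules of the two sides at ωB97M-V/def2-TZVP//B3LYP-D3(BJ)/def2-SVP in the gas phase lies 7.7 kcal/mol under the calculated value.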